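In `C[c:1]1[n:8][n:4][cH:5][n:11][n:3]1.C[C:2]#[C:7]Br>>C[C@@:1]12[N:8]=[N:4][C@@H:5]([N:11]=[N:3]1)[C:7](Br)=[C:2]2C`, a methyl group sits on C1 of the six-membered ring and a hydrogen on C5, and on the alkyne a methyl group sits on C2 and a bromine on C7. As drawn, from left to right, this step is a Diels-Alder reaction of an azine with an alkyne. The azine ring runs C1, N8, N4, C5, N11, N3, with four nitrogens in two bonded pairs, and each ring carbon is bonded to two of the nitrogens. Two bonds form, C1-C2 and C5-C7, and they join the two ring carbons to the two ends of the triple bond. C2-C7 drops to a double bond. C1-N3, C1-N8, N4-C5 and N11-C5 each drop to a single bond, while N3-N11 and N8-N4 each rise to a double bond. The product `C[C:2]1=[C:7](Br)[C@H:5]2[N:4]=[N:8][C@:1]1(C)[N:3]=[N:11]2` is bicyclic: its bridgeheads C1 and C5 are linked by three two-atom bridges, N8-N4, N3-N11 and C2-C7, and each bridgehead now bears four single bonds. The geometries come from B3LYP-D3(BJ)/def2-SVP; the barriers, electronic energies in the gas phase, count from the separated molecules. +2.4 kcal/mol: by so much this step's barrier moves from B3LYP-D3(BJ)/def2-SVP, 16.4 kcal/mol, to B3LYP-D3(BJ)/def2-TZVP, 18.8 kcal/mol. The moves of 182 steps computed alike in its class have the median +3.0 kcal/mol; the middle eight tenths reach from +2.5 kcal/mol to +4.0 kcal/mol: this step lies under the lower end of that span. What carries over to a next step computed alike is the barrier at B3LYP-D3(BJ)/def2-SVP plus the class's median, with an allowance of 1.0 kcal/mol, as an estimate of the barrier at B3LYP-D3(BJ)/def2-TZVP: eight of ten or more of the steps counted came within the allowance. Left as they are, this step's two barriers are 2.4 kcal/mol apart; the sum with the median is 19.4 kcal/mol, 0.6 kcal/mol the distance left: within the allowance; the allowance is the greater distance from the median to an end of the span, so a step past the end nearer the median may still lie within it. This step is one of the 182 steps counted.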